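`COC(=O)Oc1ccc(/[N:1]=[CH:7]/[C:2](C)=[N+:6]=[N-:3])cc1`

How far is the barrier of a step like this one corrected, and what margin do I keep on the next step of its class?

Start with the groups on the reacting atoms, as drawn. N1 carries a benzene ring, and that ring holds a methyl carbonate group para to N1. C7, the double-bond partner of N1, carries one hydrogen. C2 is joined to C7 and carries a methyl group, and it is also the carbon of the diazo group, whose atoms run C2, N6, N3. N6 has the formal plus charge, and N3, at the open end, has the formal minus charge.

Here is the whole step: `COC(=O)Oc1ccc(/[N:1]=[CH:7]/[C:2](C)=[N+:6]=[N-:3])cc1>>COC(=O)Oc1ccc(-[n:1]2[cH:7][c:2](C)[n:6][n:3]2)cc1`.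

The step drawn here, read from left to right, is a ring closure of an alpha-diazoimine to a 1,2,3-triazole.

Now follow the atoms. The reactant is an open chain N1, C7, C2, N6, N3, with N1 and N3 at its two ends and no bond between them. One new bond is drawn: N1-N3 forms, and it joins those two ends. Written with localised bonds, N1-C7 and C2-N6 drop to single bonds and C7-C2 rises to a double bond. The formal charges on N6 and N3 are gone from the drawing of the product. What is new in the product is a five-membered ring of three nitrogens and two carbons. N1 is now a ring nitrogen bearing the benzene ring, and N3 is bonded to both N1 and N6.

The two barriers are taken from the minimum at the reactant end of the path; one level serves throughout, B3LYP-D3(BJ)/def2-SVP in the gas phase, for geometries and harmonic frequencies too; in this class one molecule passes through the saddle point.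

Vibrations keep half a quantum each even at absolute zero: the zero-point energy; its change on the way to the saddle point goes into the barrier.

This step's barrier is 6.7 kcal/mol in electronic energy and 6.3 kcal/mol with zero-point energy: a correction of -0.4 kcal/mol.

38 steps counted for the class: a median correction of -0.2 kcal/mol, four in five between -0.3 kcal/mol and -0.1 kcal/mol; this step's correction lies under that range.

For a further step of the class: its electronic barrier less 0.2 kcal/mol, margin 0.1 kcal/mol: enough in at least four of five counted steps.

What the median correction gives here, 6.5 kcal/mol, misses the computed 6.3 kcal/mol by 0.2 kcal/mol: outside the margin.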